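Let us put on the board what the forecaster could see: the two drawn molecules, the list of bonds that change, and the question of how high the climb is and what the saddle point looks like. What it could not see is any number from the calculation. To fix our names, partner A is `[CH2-:8]/[N+:1](C)=[CH:4]\C#N`, which bears N1, C4 and C8, and partner B is `[CH:6]#[C:2]C1CC1`, which bears C2 and C6. As drawn, N1 carries a formal positive charge and a methyl group, C8 is a methylene end with a formal negative charge, and C4 bears the cyano group. In the alkyne, C2 carries the cyclopropyl ring and C6 carries only a hydrogen. C4-C2 forms and C8-C6 forms, so a five-membered ring closes, with nitrogen in it.

Now the reasoning from the structures alone. The forecaster reasoned that the cyano group on C4 would stabilise the ylide and damp its nucleophilic character. It thought that the cyclopropyl group would do little to activate the alkyne. The electronic match was therefore expected to be only moderate, and the barrier was expected to come out above that of a better matched pair. The forecaster assumed that a part of the cost of bringing the two molecules together would already be paid in the complex. On the geometry, the forecaster argued that C8 should be the terminus richest in electrons and that C6 should be the open end of the alkyne, so C8-C6 should be the shorter contact. The forecaster expected C4-C2 to be the longer one, since the cyano group would pull density away from C4 and both carbons carry a substituent. Finally, the forecaster judged that closing such a ring should release a great deal of energy, so the transition state should be early, with both contacts expected to be still long.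

Then we turn to the optimised saddle point, and we take geometry before energy. Between the cyano-bearing carbon and the cyclopropyl-bearing carbon we find a C4-C2 distance of 2.59 Å at the transition state. The forecast of 2.45 Å for C4-C2 is 0.14 Å shorter than the calculated value and counts as a hit. At the other end of the dipole the structure has a C8-C6 distance of 2.28 Å. For that contact, the forecast of 2.25 Å for C8-C6 is 0.03 Å shorter than the calculated value and counts as a hit.

How high is the climb? A word on conventions before we write it down: what follows is electronic energy at ωB97M-V/def2-TZVP on geometries from B3LYP-D3(BJ)/def2-SVP in the gas phase wherever nothing else is named, with each barrier counted from the complex of the two partners. From that starting point the calculation gives a barrier in electronic energy above the complex of the two partners at ωB97M-V/def2-TZVP//B3LYP-D3(BJ)/def2-SVP in the gas phase that comes to 10.5 kcal/mol. Set against this number, the blind forecast of 14.0 kcal/mol for the barrier in electronic energy above the complex of the two partners at ωB97M-V/def2-TZVP//B3LYP-D3(BJ)/def2-SVP in the gas phase lies 3.5 kcal/mol over the calculated value. The path then ends at the ring with a reaction energy of -70.1 kcal/mol in electronic energy between the minima at the two ends of the path at ωB97M-V/def2-TZVP//B3LYP-D3(BJ)/def2-SVP in the gas phase.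

What remains is how far the bonding has come at the saddle point. One definition goes on the board for that: by bond order is meant the Wiberg bond order in the IAO basis, by charge the IAO charge, at B3LYP-D3(BJ)/def2-SVP. Bond by bond, C4-C2 stands at 19% of its change in bond order at the transition state, and C8-C6 stands at 28% of its change in bond order. On average the two forming bonds stand at 23% of their change in bond order. On the position of the saddle point along the path, the blind forecast that the transition state would be early holds: this is an early transition state.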